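The bonds to be made and broken in `c1cc[n:3]c(C2OCCO2)c1.C[C:2](=[O:6])[O:1][OH:7]>>c1cc[n+:3]([O-:7])c(C2OCCO2)c1.C[C:2]([OH:6])=[O:1]` are four: N3-O7 and H7-O6 are new on the product side, while O7-H7 and O7-O1 are gone.

As drawn, from left to right, this step is an oxidation of a pyridine at nitrogen to its N-oxide by a peracid.

The molecule on the left is a pyridine with a cyclic acetal on a ring carbon next to the ring nitrogen. The acetal is a five-membered ring of three carbons and two oxygens, and its carbon attached to the pyridine ring carries both of these oxygens and one hydrogen. N3 carries no hydrogen and no formal charge on the left; one of its two carbon neighbours bears a hydrogen, and the other bears the acetal. The oxidant is peracetic acid. Its C2 bears a methyl group, is doubly bonded to O6 and singly bonded to O1, and O1 is joined to O7, which bears H7.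

On the right, O7 has passed from O1 to N3 and has N3 as its one partner. The resulting molecule has a formal positive charge at N3 and a formal negative charge at O7, and it is neutral overall. The second product is acetic acid. H7 passes from O7 to O6, which becomes the hydroxyl oxygen on C2. C2-O6 drops to a single bond. O1 stays on C2 as the oxygen with no other partner, and O1-C2 rises to a double bond.

The energies are electronic, in the gas phase; the geometries come from B3LYP-D3(BJ)/def2-SVP and stay the same at both levels; each reaction energy is taken between the separate, relaxed molecules of the two sides. At B3LYP-D3(BJ)/def2-SVP this step's reaction energy is -25.7 kcal/mol; at B3LYP-D3(BJ)/def2-TZVP it is -24.2 kcal/mol: the reaction energy shifts by +1.5 kcal/mol. In this class, with 58 steps counted, the median shift is +0.9 kcal/mol and eight of ten fall between +0.8 kcal/mol and +1.5 kcal/mol; among those counted, this step lies at the upper end of that span. On a further step of the class, the reaction energy at B3LYP-D3(BJ)/def2-TZVP is estimated as the one at B3LYP-D3(BJ)/def2-SVP plus 0.9 kcal/mol; 0.6 kcal/mol is the margin, as far as that span reaches from the median; such a margin covers the move from one level to the other and says nothing of the error left at the second. This step by the rule: -25.7 kcal/mol plus 0.9 kcal/mol comes to -24.8 kcal/mol, where B3LYP-D3(BJ)/def2-TZVP gives -24.2 kcal/mol, 0.6 kcal/mol away, inside the margin.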